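In `c1ccc(/[CH:7]=[CH:3]/[CH:8]=[CH:4]\[CH:5]=[CH2:2])nc1>>c1ccc([C@@H:7]2[CH2:2][CH:5]=[CH:4][CH:8]=[CH:3]2)nc1`, a pyridine ring sits on C7, joined through the ring carbon next to its nitrogen, and C7 carries one hydrogen besides. The step drawn here, read from left to right, is a 6 pi electrocyclic ring closure. The other end of the open chain, C2, is a methylene group with two hydrogens and no substituent. Between these two ends the reactant is a hexatriene: the double bonds C3-C7, C4-C8 and C2-C5 alternate with the single bonds C8-C3 and C5-C4. Each of the four inner chain atoms, C3, C8, C4 and C5, bears one hydrogen and no other group. The pyridine nitrogen lies two bonds away from C7. As drawn, the central double bond C4-C8 has its chain neighbours C3 and C5 on the same side, while the double bond C3-C7 has the pyridine ring and C8 on opposite sides. One new bond forms in the step: C2-C7 joins the methylene carbon to the carbon that bears the pyridine ring. In the same step, C2-C5 drops to a single bond, C4-C8 drops to a single bond and C3-C7 drops to a single bond. C5-C4 rises to a double bond and C8-C3 rises to a double bond. The pyridine ring takes no part in these changes. The product is a cyclohexadiene with a six-membered all-carbon ring. In it, C7 bears hydrogen, the pyridine ring, C2 and C3, and is a stereocentre drawn as one configuration, while C2 is now a ring methylene. Gas phase, electronic energies, barriers from the reactant at its lowest located minimum; the geometries come from B3LYP-D3(BJ)/def2-SVP. This step's barrier is 29.5 kcal/mol at B3LYP-D3(BJ)/def2-SVP and 30.7 kcal/mol at ωB97M-V/def2-TZVP: it moves by +1.2 kcal/mol. The 171 steps of its class computed alike show +1.8 kcal/mol in the median for that change, eight of ten between +1.0 kcal/mol and +3.1 kcal/mol: this step lies inside that span. The barrier at B3LYP-D3(BJ)/def2-SVP with the class's median added came within 1.3 kcal/mol of the barrier at ωB97M-V/def2-TZVP in eight of ten or more of these steps: allow for as much on a next step of the class. For this step the sum is 31.3 kcal/mol and the barrier at ωB97M-V/def2-TZVP 30.7 kcal/mol: 0.6 kcal/mol apart, within the allowance.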